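I start at the reactant end, with both molecules as drawn and every bond still in place. One partner is `C[C-:9](C)[NH+:1]=[CH2:4]`. Its atoms C9, N1 and C4 stand in a row. C9 carries two methyl groups and a formal negative charge. N1 carries a hydrogen and a formal positive charge. C4 is a methylene end, drawn with a double bond to N1. The other partner is `N[C@H:2]1N[CH2:3]1`. It is a ring of three atoms: C2, a nitrogen, and C3. C2 carries an amino group. C3 is a methylene.

Now the product, `C[C:9]1(C)[NH:1][CH2:4][CH2:3]N[CH:2]1N`. It is a ring of six atoms. I read off what must happen. C9-C2 forms. C4-C3 forms. C2-C3 breaks, so the small ring opens at its carbon-carbon bond and its nitrogen stays as a bridge from C2 to C3. C4-N1 drops to a single bond. The reacting atoms C9, N1, C4, C3 and C2 make a ring of five atoms at the transition state.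

My questions. Where on the path does the transition state lie? How far has each of the three bonds come there? Does the path have a stop on the way? How high is the barrier?

I need conventions before anything else. For the bonds, bond orders are Wiberg bond orders in the IAO basis and charges are IAO charges. For the energies, unless something else is named, an energy here is an electronic energy at B3LYP-D3(BJ)/def2-SVP in the gas phase, and a barrier is counted from the complex of the two partners.

I walk forward. The top of the path comes up next, and the transition state comes at 25% of the stretch of the path in which the bonds change. As for its character, judged by how far the bond changes have come, the transition state is early. I look at the ring bond against each new bond in turn. At the transition state, C2-C3 is further along than C9-C2. Likewise, at the transition state, C4-C3 is less advanced than C2-C3.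

How high is this point? The climb comes out as a barrier in electronic energy above the complex of the two partners at B3LYP-D3(BJ)/def2-SVP in the gas phase that comes to 53.0 kcal/mol. Beside it I set a barrier in electronic energy above the complex of the two partners at ωB97M-V/def2-TZVP//B3LYP-D3(BJ)/def2-SVP in the gas phase that comes to 56.6 kcal/mol.

I go on past the top. What is there to look at now? The gap where the small ring used to be closed, and the two contacts from C9 and C4. I note that at 49% of the stretch of the path in which the bonds change the electronic energy at B3LYP-D3(BJ)/def2-SVP in the gas phase is 32.4 kcal/mol above the complex of the two partners, with C9-C2 at 2.43 Å (bond order 0.55), C4-C3 at 2.10 Å (0.76), C2-C3 at 2.22 Å (0.11).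

Is there a resting place anywhere along the way? The path runs in one stage.

Then I go to the product end. The thing to look at is the new ring, and what still separates C9 from C2. In the calculation, at 98% of the stretch of the path in which the bonds change the electronic energy at B3LYP-D3(BJ)/def2-SVP in the gas phase is 30.4 kcal/mol below the complex of the two partners, with C9-C2 at 1.89 Å (bond order 0.82), C4-C3 at 1.58 Å (0.98), C2-C3 at 2.41 Å (0.01).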